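`Fc1ccc([C:6]#[N+:3][CH2-:5])cc1.C1CC1[C:2]#[CH:8]`

C6 carries a fluorophenyl ring and is bonded to N3, which bears a formal plus charge. C5, a methylene end with a formal minus charge, stands on the other side of N3. In the alkyne, C2 carries a cyclopropyl group and C8 carries a hydrogen. The reaction as drawn is `Fc1ccc([C:6]#[N+:3][CH2-:5])cc1.C1CC1[C:2]#[CH:8]>>Fc1ccc([C:6]2=[N:3][CH2:5][CH:8]=[C:2]2C2CC2)cc1`.

The step drawn here, read from left to right, is a 1,3-dipolar cycloaddition of a nitrile ylide to an alkyne.

C6-C2 and C5-C8 form, and a five-membered ring closes through C6, N3, C5, C8 and C2. What can be said about the climb before any calculation? The forecaster reasoned that the ylide was among the most nucleophilic dipoles. It expected a high-lying occupied orbital with its largest lobe on C5 to pair with the alkyne at C8, but was probably mistaken about the largest lobe, which in such a nitrile ylide is usually placed on the nitrile carbon, C6. The forecaster thought the fluorophenyl group would raise the barrier marginally. The forecaster judged the cyclopropyl group on C2 to cost little. One would expect an easy climb from all this. And the energy released? The forecaster reasoned that two strong carbon-carbon sigma bonds would replace the pi bonding. It expected a strongly exothermic step.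

Easy by which measure, though? Energies are given in electronic energy at ωB97M-V/def2-TZVP//B3LYP-D3(BJ)/def2-SVP in the gas phase and a barrier is counted from the separated molecules, unless something else is named. How high, then, is the saddle point? The calculation gives a barrier of 8.8 kcal/mol above the separated molecules, in electronic energy at ωB97M-V/def2-TZVP//B3LYP-D3(BJ)/def2-SVP in the gas phase. The blind forecast of 7.0 kcal/mol for the barrier in electronic energy above the separated molecules at ωB97M-V/def2-TZVP//B3LYP-D3(BJ)/def2-SVP in the gas phase came out 1.8 kcal/mol too low, which counts as a hit.

What happens once nuclear motion enters? Next comes a barrier of 9.5 kcal/mol above the separated molecules, in electronic energy with zero-point energy at ωB97M-V/def2-TZVP//B3LYP-D3(BJ)/def2-SVP in the gas phase. Enthalpy brings a barrier of 9.3 kcal/mol above the separated molecules, in enthalpy at ωB97M-V/def2-TZVP//B3LYP-D3(BJ)/def2-SVP in the gas phase. And free energy? The harmonic treatment yields a barrier of 21.5 kcal/mol above the separated molecules, in free energy (harmonic, 1 atm) at ωB97M-V/def2-TZVP//B3LYP-D3(BJ)/def2-SVP in the gas phase. The treatment of low modes yields a barrier of 22.6 kcal/mol above the separated molecules, in free energy (low modes after Grimme, 1 atm) at ωB97M-V/def2-TZVP//B3LYP-D3(BJ)/def2-SVP in the gas phase. The standard state of a free energy for dissolved molecules is a fixed unit concentration of each species, in place of a fixed gas pressure. On that footing the two treatments stand at a barrier of 19.6 kcal/mol above the separated molecules, in free energy (harmonic, 1 M) at ωB97M-V/def2-TZVP//B3LYP-D3(BJ)/def2-SVP in the gas phase and a barrier of 20.7 kcal/mol above the separated molecules, in free energy (low modes after Grimme, 1 M) at ωB97M-V/def2-TZVP//B3LYP-D3(BJ)/def2-SVP in the gas phase.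

What do other methods say on the same geometries? With the saddle point and the minima on both sides kept as optimised at B3LYP-D3(BJ)/def2-SVP, the barrier in electronic energy above the separated molecules in the gas phase comes to 6.1 kcal/mol at B3LYP-D3(BJ)/def2-SVP, 4.5 kcal/mol at B3LYP-D3(BJ)/6-31G(d), 7.7 kcal/mol at B3LYP-D3(BJ)/def2-TZVP, 6.4 kcal/mol at PBE0-D3(BJ)/def2-TZVP and 8.8 kcal/mol at ωB97M-V/def2-TZVP. Taken one at a time, from B3LYP-D3(BJ)/def2-SVP to B3LYP-D3(BJ)/6-31G(d)//B3LYP-D3(BJ)/def2-SVP the barrier, counted from the separated molecules, falls by 1.6 kcal/mol; both barriers are in electronic energy in the gas phase. From B3LYP-D3(BJ)/def2-SVP to B3LYP-D3(BJ)/def2-TZVP//B3LYP-D3(BJ)/def2-SVP the barrier, counted from the separated molecules, rises by 1.6 kcal/mol; both barriers are in electronic energy in the gas phase. From B3LYP-D3(BJ)/def2-SVP to PBE0-D3(BJ)/def2-TZVP//B3LYP-D3(BJ)/def2-SVP the barrier, counted from the separated molecules, moves by 0.3 kcal/mol: the two values count as about the same; both barriers are in electronic energy in the gas phase.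

What does a surrounding continuum do? The barrier, counted from the separated molecules, rises by 1.8 kcal/mol on the way from the gas phase into a conductor-like polarizable continuum model of acetonitrile, at B3LYP-D3(BJ)/def2-SVP, in electronic energy. The barrier, counted from the separated molecules, rises by 2.1 kcal/mol on the way from the gas phase into the SMD (solvation model based on density) continuum model of acetonitrile, at B3LYP-D3(BJ)/def2-SVP, in electronic energy. The barrier, counted from the separated molecules, rises by 1.8 kcal/mol on the way from the gas phase into the SMD (solvation model based on density) continuum model of toluene, at B3LYP-D3(BJ)/def2-SVP, in electronic energy.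

Where does the step lead? The path ends with a -89.7 kcal/mol reaction energy between the minima at the two ends of the path, in electronic energy at ωB97M-V/def2-TZVP//B3LYP-D3(BJ)/def2-SVP in the gas phase. The same path also carries a -85.0 kcal/mol reaction energy between the minima at the two ends of the path, in electronic energy at B3LYP-D3(BJ)/def2-SVP in the gas phase. The separated species give a -94.9 kcal/mol reaction energy between the separate, relaxed molecules of the two sides, in electronic energy at ωB97M-V/def2-TZVP//B3LYP-D3(BJ)/def2-SVP in the gas phase. The blind forecast of -78.0 kcal/mol for the reaction energy in electronic energy between the separate, relaxed molecules of the two sides at ωB97M-V/def2-TZVP//B3LYP-D3(BJ)/def2-SVP in the gas phase came out 16.9 kcal/mol too high.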